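I start with what the forecaster could see: the structures, the bonds that change, the level and the medium. It could see no number from the calculation. I take up the same drawing: `O=C(Nc1ccc(Cl)cc1)N1CCN(/C(=N/C#N)N[c:3]2[cH:8][cH:5]ccc2CN(C)C)C[C@H]1c1ccccc1.[CH3:6]>>C1[C@H](N(C(=O)Nc2ccc(cc2)Cl)CCN1/C(N[C:3]1[C@H:8]([CH:5]=CC=C1CN(C)C)[CH3:6])=N/C#N)c1ccccc1`.

The drawing shows an addition of a small carbon radical to a ring carbon of a six-membered aromatic ring.

I read the drawing slowly. The substrate has a six-membered aromatic ring. C3 carries a nitrogen. The ring carbon next to C3 on its other side carries the dimethylaminomethyl group. C8 sits between C3 and C5, and it carries a hydrogen. The methyl radical brings C6. C8-C6 forms. C8-C3 and C5-C8 drop to single bonds. In the product C8 carries both the methyl group and its hydrogen, and the unpaired electron is drawn on C3.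

Now the forecast. The forecaster reasoned that the unpaired electron would spread over C3, C5 and the ring carbon para to C8. It reasoned that the nitrogen on C3 could stabilise the developing radical. It thought this nitrogen a weak donor because its lone pair was drawn into the cyanoguanidine unit. The methyl radical was thought to be nearly neutral in polarity, so polar effects should be small. The forecaster argued that the large molecule could attract the incoming radical a little. It concluded that the barrier should be slightly below that of plain benzene. The forecaster assumed a moderately exothermic addition, and it expected an early transition state with a long forming bond.

I turn to the calculation. Values are gas-phase electronic energy, measured from the separated molecules. Both geometries and energies were obtained with a neural network potential, OrbMol v2.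

How high is the climb? It comes to a barrier of 6.7 kcal/mol. The blind guess of 7.0 kcal/mol for the barrier was 0.3 kcal/mol too high. For the whole step I note a reaction energy of -18.9 kcal/mol between the isolated, relaxed molecules of both sides. The path began from a single starting conformer.

Now the geometry. I begin with the two ring bonds, and the calculation returns C8-C3 of length 1.39 Å at the path's start and a C5-C8 distance of 1.38 Å at the path's start. Next come a C8-C3 distance of 1.41 Å in the transition structure and a C5-C8 distance of 1.41 Å at the transition state. Then come a C8-C3 distance of 1.50 Å at the product end and a C5-C8 distance of 1.50 Å in the path's last minimum.

One bond remains, the new one. I write down a C8-C6 distance of 1.54 Å at the path's product end. Beside it I set a C8-C6 distance of 2.20 Å at the saddle. The forecast of 2.31 Å for C8-C6 was 0.11 Å too long. The potential imitates ωB97M-V in def2-TZVPD. To agree with DFT on similar steps, the energy of the separated reactants was raised by four tenths of a kcal/mol.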